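Student: Here is the step, `C[C:3](C)=[CH:9]N.C=[C:8](C)[NH:4]N>>C=[C:8](C)[C@@H:9](N)[C:3](C)(C)[NH:4]N`. How far does its barrier differ from one level of theory to the next?

Tutor: Let us begin with the bonds. C8-C9 forms and N4-C3 forms, while N4-C8 breaks, and C3-C9 drops to a single bond. Now read the structures. On the left, C3 carries two methyl groups and C9 carries the amino group. C8 carries a methyl group and a methylene end, and its third neighbour is N4, which is bonded to a further nitrogen. On the right, C3 holds N4 beside its two methyl groups. C9 holds C8, the amino group and a hydrogen. C8 has kept its methyl group and its methylene end. At the saddle point between the two sides, the reacting atoms form a ring of four atoms.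

That saddle point and the minima on both sides were optimised at B3LYP-D3(BJ)/def2-SVP in the gas phase. Every other level here is a single point on those geometries. Your question now has three parts. What does each change of level do to the barrier of this one saddle point? Which way does each shift go, and by how much? And what is the barrier at each level?

One convention comes before any energy: unless something else is named, an energy here is an electronic energy at B3LYP-D3(BJ)/def2-SVP in the gas phase, and a barrier is counted from the separated molecules.

Take the shifts one at a time, starting with the level that keeps the basis set of the geometry's own level. Going from B3LYP-D3(BJ)/def2-SVP to B3LYP/def2-SVP//B3LYP-D3(BJ)/def2-SVP, in electronic energy in the gas phase, raises the barrier, counted from the separated molecules, by 10.4 kcal/mol. Two levels remain, and each has another functional and another basis set. Next in line, going from B3LYP-D3(BJ)/def2-SVP to M06-2X/def2-TZVP//B3LYP-D3(BJ)/def2-SVP, in electronic energy in the gas phase, raises the barrier, counted from the separated molecules, by 4.2 kcal/mol. For the last of them, going from B3LYP-D3(BJ)/def2-SVP to ωB97M-V/def2-TZVP//B3LYP-D3(BJ)/def2-SVP, in electronic energy in the gas phase, raises the barrier, counted from the separated molecules, by 2.9 kcal/mol.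

Now for the barriers themselves, in the same order, beginning from the geometry's own level. The calculation assigns this saddle point a barrier of 57.2 kcal/mol in electronic energy above the separated molecules at B3LYP-D3(BJ)/def2-SVP in the gas phase. The first single point gives a barrier of 67.6 kcal/mol in electronic energy above the separated molecules at B3LYP/def2-SVP//B3LYP-D3(BJ)/def2-SVP in the gas phase. Next comes a barrier of 61.4 kcal/mol in electronic energy above the separated molecules at M06-2X/def2-TZVP//B3LYP-D3(BJ)/def2-SVP in the gas phase. The last single point gives a barrier of 60.0 kcal/mol in electronic energy above the separated molecules at ωB97M-V/def2-TZVP//B3LYP-D3(BJ)/def2-SVP in the gas phase.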